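`[Pd+:3]<-1([CH2:4][CH2:6]c2cc(C3=CC(=O)O/C3=C\c3ccc(cc3)OC)ccc2O)<-[n:1]2c(-c3[n:2]1cccc3)cccc2`

Next to the metal sit the ring nitrogens N1 and N2 and the methylene carbon C4, and C4 leads on to C6, which carries H6 and an aryl ring. That ring holds a hydroxyl group beside C6 and, opposite the hydroxyl, a lactone ring ending in a methoxyphenyl alkene. Here is the step: `[Pd+:3]<-1([CH2:4][CH2:6]c2cc(C3=CC(=O)O/C3=C\c3ccc(cc3)OC)ccc2O)<-[n:1]2c(-c3[n:2]1cccc3)cccc2>>[PdH+:3]<-1<-2(<-[CH:6](=[CH2:4]2)c2c(ccc(c2)C2/C(OC(=O)C=2)=C/c2ccc(OC)cc2)O)<-[n:2]2ccccc2-c2[n:1]1cccc2`

What is happening here? The step is the loss of a beta hydrogen from a cationic palladium alkyl to the metal. In the starting complex Pd3 carries bipyridine. At the start H6 and C6 are held by Pd3 in an agostic contact, which the drawing does not show. As drawn, Pd3-H6 forms, and C6-H6 breaks; C6 joins Pd3 as part of the bound alkene. What will supply the numbers later? The source of the energies and structures is the neural network potential OrbMol v2.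

The forecaster saw the kind of step, the drawing and a short note on the start, and no number. The forecaster reasoned that the start was already far along the path, with the stretched C6-H6 bond filling the open site on Pd3, and that nothing needed to rotate or leave. The rigid, weakly donating chelate and the positive charge made the metal hungry for electrons, which held the agostic contact firmly yet also let Pd3 take the hydride readily. With C4 opposite N1, the new hydride had to sit opposite the other nitrogen, keeping the strong donors apart and the strain modest. C6 was benzylic, and the forecaster judged that the aryl ring with its hydroxyl would ease the cleavage by carrying the positive character developing there, while the lactone end mattered little. The alkene formed was conjugated, though its aryl group hindered its hold on the metal. All this pointed to a small barrier and a fairly late saddle point, a nearly formed metal hydride with the C6-H6 bond well stretched beyond its agostic value.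

What did the calculation find? OrbMol v2 aims to copy ωB97M-V/def2-TZVPD, and a small network trained at that level on like steps corrected the electronic energies. The system holds a single positive charge, with no counterion. Energies are gas-phase electronic energy, measured from the starting form. The step has to cross a 2.6 kcal/mol barrier. A single starting conformer underlies the barrier. The guess of 5.0 kcal/mol for the barrier ended up 2.4 kcal/mol too high. The end lies at -0.3 kcal/mol against the start, which counts as level. One barrier of the step, forward or back, lies near the method's error. Electronic energies include no zero-point energy, while a hydrogen moves in this step.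

How far does the hydrogen travel? C6-H6 is 1.27 Å at the start and 1.67 Å at the saddle point. The guess for C6-H6 in the transition state, 1.50 Å, came out 0.17 Å too short. And what of the new bond to the metal? Pd3-H6 goes from 1.55 Å at the saddle to 1.51 Å at the end. The guess for Pd3-H6 in the transition structure, 1.60 Å, proved 0.05 Å too long. At the saddle point the angle C6-H6-Pd3 is 88°, at the end 69°.

What does the carbon frame do meanwhile? Pd3-C6 goes from 2.25 Å at the start to 2.23 Å at the transition state. At the start Pd3-C4 is 2.00 Å, at the saddle point 2.07 Å, at the end 2.18 Å. C4-C6 is 1.47 Å at the start, 1.41 Å in the transition structure and 1.37 Å at the end. And the nitrogens? Pd3-N1 comes to 2.12 Å at the transition state, against 2.14 Å at the start and 2.08 Å at the end. Pd3-N2 stands at 2.16 Å at the saddle, against 2.09 Å at the start and 2.23 Å at the end. At the start C4 stands across Pd3 from N1, at the end the former H6 from N2, and no rearranged form was computed. The other steps of the cycle were left out.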